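`C[C@H:8]1[O:4][C:2](=O)[CH2:1][CH:6]=[C:5]1C(=O)C(F)(F)F>>C/[CH:8]=[C:5](\C(=O)C(F)(F)F)[CH:6]=[CH2:1].O=[C:2]=[O:4]`

`C[C@@H:8]1[O:4][C:2](=O)[CH2:1][CH:6]=[C:5]1Br>>C/[CH:8]=[C:5](\Br)[CH:6]=[CH2:1].O=[C:2]=[O:4]`

One class holds both reactions shown: taken from left to right as drawn, either one is a retro-hetero-Diels-Alder loss of carbon dioxide from a 3,6-dihydro-2-pyranone to a diene.

One change separates the two: the trifluoroacetyl member has a trifluoroacetyl group on C5, and the bromo member has a bromine atom there. Left-hand side, both members: one molecule, a six-membered ring running C1, C2, O4, C8, C5, C6. C2 also carries a carbonyl oxygen, and C8 carries a methyl group. Right-hand side, both members: two molecules, an open-chain diene and carbon dioxide. Bonds gone: C1-C2 breaks and C8-O4 breaks, which opens the ring and frees C2 with its two oxygens. O4-C2 rises to a double bond, so that piece is the carbon dioxide. In the other fragment, C1-C6 rises to a double bond and C5-C8 rises to a double bond, while C6-C5 drops to a single bond. The diene chain reads C1, C6, C5, C8. Position of the changed group, same in both members: on the left it is a ring substituent on C5, on the right a substituent on an inner carbon of the diene. So it sits directly on an atom whose bonds change, and next to C8, one end of the broken C8-O4.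

The structures of reactants and products were optimised once, at B3LYP-D3(BJ)/def2-SVP, and their harmonic frequencies come from that level too; lower means further towards the negative; at 1.0 kcal/mol or less apart, two reaction energies are too close to call; the four reaction energies are computed at B3LYP-D3(BJ)/def2-SVP for the gas phase; one definition serves both members: right-hand side less left-hand side, taken between the separate, relaxed molecules of the two sides; each free energy is that of ideal gases at 1 atm and 298.15 K; both reactions split one molecule into two; the entropy gained with the new free motion enters only the free energy, with a minus sign.

The trifluoroacetyl member's reaction energy in electronic energy amounts to 8.7 kcal/mol, the bromo member's to 1.5 kcal/mol; the bromo member's reaction energy is the lower of the two, by 7.2 kcal/mol.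

The reaction energies in free energy are -6.5 kcal/mol (the trifluoroacetyl member) and -13.5 kcal/mol (the bromo member); the two differ by 7.0 kcal/mol, with the bromo member the lower.

The difference, the bromo member's reaction energy less the trifluoroacetyl member's, is what a formal exchange would cost or give: the bromo member's reaction forwards together with the trifluoroacetyl member's backwards.

On going from electronic energy to free energy the reaction energy of the trifluoroacetyl member shifts by -15.2 kcal/mol, the one of the bromo member by -15.0 kcal/mol; with its sign, the difference is -7.2 kcal/mol before and -7.0 kcal/mol after the change, 0.2 kcal/mol apart.

Within the class (300 counted pairs from 247 reactions), signs aside, the median is 14.4 kcal/mol for a reaction energy's shift and 0.5 kcal/mol for a difference's change, and 1.2 kcal/mol bounds the change in eight pairs out of ten; of 215 pairs with a lower member in electronic energy, that member is still the lower in free energy in 176, the other one in 1, and the call is too close in 38; this pair is part of that count.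

For a pair of the class that was not counted, take the difference as it stands in electronic energy and use that value in free energy: eight pairs out of ten stay within 1.2 kcal/mol; the lower member stays the lower in 176 of 215 pairs that can be ranked; for a single reaction energy the median shift is 14.4 kcal/mol, two times the difference's 0.5 kcal/mol or more; the accuracy of the harmonic treatment is not what these counts test.

Held against that rule, this pair's difference changes by 0.2 kcal/mol, within the rule's 1.2 kcal/mol; the ranking is the same both times: the bromo member lies lower in electronic energy and in free energy.

How often such an estimate holds was counted on some computed cases of the class; for further cases it may hold less often.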